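Which bonds change in `C[N:9]([C:1](C(F)F)=[O:7])[SiH:5](C)C>>C/[N:9]=[C:1](\C(F)F)[O:7][SiH:5](C)C`, and how far does its barrier depend on the kind of calculation?

Let us begin with the bonds: Si5-O7 has to form and Si5-N9 has to break. The step drawn here, read from left to right, is a 1,3-shift of a silyl group from nitrogen to oxygen.

Now look at what sits at these atoms. The reactant is an amide whose nitrogen, N9, carries three groups: a methyl group, the carbonyl carbon C1 and the silicon Si5. That silicon bears two methyl groups and one hydrogen beside its link to N9. C1 carries a difluoromethyl group and is doubly bonded to O7, and O7 has no other partner. The silicon therefore has to pass between two atoms that are both attached to C1. The drawing also changes the bonds of C1: N9-C1 rises to a double bond and C1-O7 drops to a single bond. In the product O7 bears the silyl group, and N9, with its silicon gone, holds its methyl group and the double bond to C1.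

On geometries from B3LYP-D3(BJ)/def2-SVP throughout: electronic energies in the gas phase, with barriers from the reactant at its lowest located minimum. -0.5 kcal/mol: by so much this step's barrier moves from B3LYP-D3(BJ)/def2-SVP, 18.4 kcal/mol, to B3LYP-D3(BJ)/def2-TZVP, 17.9 kcal/mol. That move has a median of -0.5 kcal/mol in its class (185 steps computed alike) and runs from -0.9 kcal/mol to -0.2 kcal/mol in eight of ten: this step lies inside that span. What carries over to a next step computed alike is the barrier at B3LYP-D3(BJ)/def2-SVP plus the class's median, with an allowance of 0.4 kcal/mol, as an estimate of the barrier at B3LYP-D3(BJ)/def2-TZVP: in the class itself that held for eight of ten or more of the steps. If nothing is added, this step's barrier at B3LYP-D3(BJ)/def2-SVP is 0.5 kcal/mol off the one at B3LYP-D3(BJ)/def2-TZVP; once the median is added the distance is 0.0 kcal/mol (the sum: 17.9 kcal/mol): within the allowance. This step is one of the 185 steps counted.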